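`[H]/[N:4]=[C:9](C)/[CH:5]=[C:2](/O)[CH:7](N)O`

Six atoms carry everything that changes here: N4, C9, C5, C2, C7 and H7, and at the saddle point the reacting atoms form a ring of six. The starting material is `[H]/[N:4]=[C:9](C)/[CH:5]=[C:2](/O)[CH:7](N)O`. N4 is the nitrogen of an imine, doubly bonded to C9, which also bears a methyl group. C9 is joined to C5, and C5 is doubly bonded to C2, which carries a hydroxyl group. C2 is joined to C7, a carbon with an amino group, a hydroxyl group and H7.

The hydrogen moves from one end of this chain to the other. C7-H7 breaks and N4-H7 forms. The double bonds shift along the chain in the same step. C9-N4 drops to a single bond and C9-C5 rises to a double bond. C2-C5 drops to a single bond and C7-C2 rises to a double bond. What comes out is `C/[C:9]([NH2:4])=[CH:5]/[C:2](O)=[C:7](\N)O`, in which N4 is now an amino nitrogen and C7 is one end of a carbon-carbon double bond.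

How high is the climb for this hydrogen shift, and how much does the answer move when the same structures are given to another level? Where does the product end up relative to the starting material? A word on conventions comes ahead of any figure: energies are given in electronic energy at B3LYP-D3(BJ)/def2-SVP in the gas phase, unless something else is named, and a barrier is counted from the minimum at the reactant end of the path.

For the climb, the optimised structures yield a barrier in electronic energy above the minimum at the reactant end of the path at B3LYP-D3(BJ)/def2-SVP in the gas phase that comes to 24.8 kcal/mol. From end to end, the step shows a reaction energy in electronic energy between the minima at the two ends of the path at B3LYP-D3(BJ)/def2-SVP in the gas phase that comes to -1.0 kcal/mol.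

What happens when the dispersion term is left out? That single point has a barrier in electronic energy above the minimum at the reactant end of the path at B3LYP/def2-SVP//B3LYP-D3(BJ)/def2-SVP in the gas phase that comes to 25.0 kcal/mol. In the calculation, at B3LYP-D3(BJ)/def2-SVP, in electronic energy, the D3(BJ) dispersion term moves the barrier, counted from the minimum at the reactant end of the path, by 0.2 kcal/mol, which counts as about the same. The matching end-to-end figure is a reaction energy in electronic energy between the minima at the two ends of the path at B3LYP/def2-SVP//B3LYP-D3(BJ)/def2-SVP in the gas phase that comes to -0.8 kcal/mol.

Next in line is a different functional with another basis set, which returns a barrier in electronic energy above the minimum at the reactant end of the path at M06-2X/def2-TZVP//B3LYP-D3(BJ)/def2-SVP in the gas phase that comes to 28.8 kcal/mol. As for the shift, set against B3LYP-D3(BJ)/def2-SVP, M06-2X/def2-TZVP//B3LYP-D3(BJ)/def2-SVP raises the barrier, counted from the minimum at the reactant end of the path, by 4.0 kcal/mol, both in electronic energy in the gas phase. Its companion value is a reaction energy in electronic energy between the minima at the two ends of the path at M06-2X/def2-TZVP//B3LYP-D3(BJ)/def2-SVP in the gas phase that comes to -2.5 kcal/mol.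

The remaining level finds a barrier in electronic energy above the minimum at the reactant end of the path at ωB97M-V/def2-TZVP//B3LYP-D3(BJ)/def2-SVP in the gas phase that comes to 28.8 kcal/mol. Here too, set against B3LYP-D3(BJ)/def2-SVP, ωB97M-V/def2-TZVP//B3LYP-D3(BJ)/def2-SVP raises the barrier, counted from the minimum at the reactant end of the path, by 4.0 kcal/mol, both in electronic energy in the gas phase. For the two ends of the path it reports a reaction energy in electronic energy between the minima at the two ends of the path at ωB97M-V/def2-TZVP//B3LYP-D3(BJ)/def2-SVP in the gas phase that comes to -0.8 kcal/mol.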